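Student: In `C=CCCC(=C)OC(F)(F)F`, where along the path does the transition state sit, and how high is the boat barrier?

Start with what the drawing shows. The labelled reaction is `FC(F)(F)O[C:1]([CH2:4][CH2:5][CH:9]=[CH2:7])=[CH2:6]>>FC(F)(F)O[C:1](=[CH2:4])[CH2:6][CH2:7][CH:9]=[CH2:5]`. Six carbons take part, joined in the reactant in the sequence C6, C1, C4, C5, C9, C7. C1 carries the oxygen of the trifluoromethoxy group, and it stands between the methylene end C6 and the methylene C4. The other three carbons, C5, C9 and C7, carry only hydrogens. Now the bonds. C5-C4 breaks. C7-C6 forms. C1-C6 drops to a single bond, and C4-C1 rises to a double bond. C7-C9 drops to a single bond, and C9-C5 rises to a double bond. Written without labels, the product is the same compound as the reactant. The reacting atoms form a ring of six atoms at the transition state, and its shape is a boat.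

What would one expect from this alone? The forecaster reasoned that identical ends of the path should give a saddle point that exchanges the breaking and the forming bond. It reasoned that neither bond change could then run ahead of the other, so the two would change together. The same argument led it to expect a central transition state. It expected a single stage, with one saddle point and no intermediate. For the height, the forecaster thought that the boat would cost energy through the eclipsing of the two allyl parts. It reasoned that the oxygen on C1 would donate a little and bring the barrier down, while the trifluoromethyl group would pull back much of that donation. The forecaster assumed also that this functional would somewhat underestimate barriers of this type.

Now walk along the path. Two conventions come beforehand. On bonds and charges, the charges are IAO charges and the bond orders are of Wiberg's kind, in the IAO basis. On energies, barriers are counted from the minimum at the reactant end of the path; unless something else is named they are given in electronic energy, in the gas phase, at B3LYP-D3(BJ)/def2-SVP.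

Look at the two ends of the carbon chain and at the bond opposite them in the ring: at 50% of the stretch of the path in which the bonds change the electronic energy at B3LYP-D3(BJ)/def2-SVP in the gas phase is 37.6 kcal/mol above the minimum at the reactant end of the path, with C7-C6 at 2.15 Å (bond order 0.44), C5-C4 at 2.14 Å (0.44). For the place of the saddle point, the transition state lies at 50% of the stretch of the path in which the bonds change. The blind forecast that the transition state would be central holds: judged by how far the bond changes have come, the transition state is central.

How high is that point? The path's own level yields a barrier of 37.6 kcal/mol in electronic energy above the minimum at the reactant end of the path at B3LYP-D3(BJ)/def2-SVP in the gas phase. A second energy on the same geometry comes out as a barrier of 43.3 kcal/mol in electronic energy above the minimum at the reactant end of the path at ωB97M-V/def2-TZVP//B3LYP-D3(BJ)/def2-SVP in the gas phase. Concerning the height, the blind forecast of 39.0 kcal/mol for the barrier in electronic energy above the minimum at the reactant end of the path at B3LYP-D3(BJ)/def2-SVP in the gas phase was 1.4 kcal/mol too high, which counts as a hit.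

Next, look close to the product end, again at the same two bonds: at 96% of the stretch of the path in which the bonds change the electronic energy at B3LYP-D3(BJ)/def2-SVP in the gas phase is 17.1 kcal/mol above the minimum at the reactant end of the path, with C7-C6 at 1.65 Å (bond order 0.91), C5-C4 at 2.58 Å (0.05).

What about the sequence of the two bond changes? In the calculation, C5-C4 is half changed at 47% of the stretch of the path in which the bonds change, and C7-C6 is half changed at 54% of that stretch. Turning to that sequence: the blind forecast that the two bonds would change together along the path has the numbers leaning against it: they put the breaking of C5-C4 ahead, though not by enough on every measure for a firm call.

That leaves the number of stages. The forecast that the path would run in one stage holds: the path has a single stage.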